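In `Clc1ccc([N:2]=[N+:8]=[N-:4])cc1` the azide group is bound through N2 to a benzene ring that carries chlorine para to it; both ring positions next to that carbon bear hydrogen. N8 stands in the middle of the azide chain and N4 at its free end. In `Clc1cccc([C:7]#[N:5])c1` the cyano group is bound through C7 to a benzene ring with chlorine meta to it, and N5 stands at the free end of the cyano group. The reaction as drawn is `Clc1ccc([N:2]=[N+:8]=[N-:4])cc1.Clc1cccc([C:7]#[N:5])c1>>Clc1ccc(-[n:2]2[n:8][n:4][n:5][c:7]2-c2cccc(Cl)c2)cc1`. The step drawn here, read from left to right, is a 1,3-dipolar cycloaddition of an organic azide to a cyano group. The product is a five-membered ring of four nitrogen atoms and one carbon atom. Two bonds form, N2-C7 and N4-N5. In the product N2 still bears the para-chlorinated ring and C7 the meta-chlorinated one, and these two atoms are neighbours.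

The saddle point and the minima on both sides were optimised at B3LYP-D3(BJ)/def2-SVP, in the gas phase, and every other level named below is a single point on those structures. How high is the saddle point above the two separated molecules? How far does that number differ from level to level on this one set of structures? And what becomes of the reaction energy?

The level is B3LYP-D3(BJ)/def2-SVP in the gas phase, the energies are given in electronic energy and a barrier is counted from the separated molecules, unless something else is named. The optimisation itself yields a 20.8 kcal/mol barrier above the separated molecules, in electronic energy at B3LYP-D3(BJ)/def2-SVP in the gas phase. The first single point returns a 30.1 kcal/mol barrier above the separated molecules, in electronic energy at B3LYP/def2-SVP//B3LYP-D3(BJ)/def2-SVP in the gas phase. The second delivers a 29.7 kcal/mol barrier above the separated molecules, in electronic energy at M06-2X/def2-TZVP//B3LYP-D3(BJ)/def2-SVP in the gas phase. The third arrives at a 25.6 kcal/mol barrier above the separated molecules, in electronic energy at ωB97M-V/def2-TZVP//B3LYP-D3(BJ)/def2-SVP in the gas phase. The fourth gives a 28.3 kcal/mol barrier above the separated molecules, in electronic energy at ωB97X-D/def2-TZVP//B3LYP-D3(BJ)/def2-SVP in the gas phase.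

Now the two ends of the step. The optimised structures yield a reaction energy that comes to -28.4 kcal/mol between the separate, relaxed molecules of the two sides, in electronic energy at B3LYP-D3(BJ)/def2-SVP in the gas phase. The first single points, taken in the same sequence, return a reaction energy that comes to -20.1 kcal/mol between the separate, relaxed molecules of the two sides, in electronic energy at B3LYP/def2-SVP//B3LYP-D3(BJ)/def2-SVP in the gas phase and then a reaction energy that comes to -26.3 kcal/mol between the separate, relaxed molecules of the two sides, in electronic energy at M06-2X/def2-TZVP//B3LYP-D3(BJ)/def2-SVP in the gas phase. The remaining two deliver a reaction energy that comes to -30.5 kcal/mol between the separate, relaxed molecules of the two sides, in electronic energy at ωB97M-V/def2-TZVP//B3LYP-D3(BJ)/def2-SVP in the gas phase and a reaction energy that comes to -29.0 kcal/mol between the separate, relaxed molecules of the two sides, in electronic energy at ωB97X-D/def2-TZVP//B3LYP-D3(BJ)/def2-SVP in the gas phase.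

What separates each single-point barrier from the barrier of the optimisation? Taking the levels in the same sequence once more, going from B3LYP-D3(BJ)/def2-SVP to B3LYP/def2-SVP//B3LYP-D3(BJ)/def2-SVP, in electronic energy in the gas phase, raises the barrier, counted from the separated molecules, by 9.3 kcal/mol. Next, going from B3LYP-D3(BJ)/def2-SVP to M06-2X/def2-TZVP//B3LYP-D3(BJ)/def2-SVP, in electronic energy in the gas phase, raises the barrier, counted from the separated molecules, by 8.9 kcal/mol. For the third single point, going from B3LYP-D3(BJ)/def2-SVP to ωB97M-V/def2-TZVP//B3LYP-D3(BJ)/def2-SVP, in electronic energy in the gas phase, raises the barrier, counted from the separated molecules, by 4.8 kcal/mol. Finally, going from B3LYP-D3(BJ)/def2-SVP to ωB97X-D/def2-TZVP//B3LYP-D3(BJ)/def2-SVP, in electronic energy in the gas phase, raises the barrier, counted from the separated molecules, by 7.5 kcal/mol.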